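Let us put the step on the board: `COC(=O)[C:1](C)=[N+:3]=[N-:2].COC(=O)[C:7]#[N:8]>>COC(=O)[C@@:1]1(C)[N:3]=[N:2][N:8]=[C:7]1C(=O)OC`. Two bonds have to be made, C1-C7 and N2-N8. The drawing shows no bond cut through outright. What gets given up is bond order: C1-N3 drops to a single bond, and C7-N8, drawn triple on the left, stands double on the right. C1 carries the methyl group and one ester group, and C7 carries the other ester group. The product has a ring of five atoms, running C1, N3, N2, N8, C7 and back to C1.

As drawn, from left to right, this step is a 1,3-dipolar cycloaddition of a diazo compound to a cyano group.

At the saddle point the reacting atoms form a ring of five atoms. We have that saddle point and the minima on both sides as optimised at B3LYP-D3(BJ)/def2-SVP in the gas phase, and every other level on our board is a single point on those geometries. So we have two questions. How high is the saddle point at each level? And how far does each number stand from the one at the geometry's own level?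

Unless something else is named, barriers are counted from the separated molecules and given in electronic energy, in the gas phase, at B3LYP-D3(BJ)/def2-SVP. We start from the geometry's own level, where the calculation gives a barrier that comes to 13.0 kcal/mol in electronic energy above the separated molecules at B3LYP-D3(BJ)/def2-SVP in the gas phase. Now we hold the functional and change the basis set, and we get a barrier that comes to 17.3 kcal/mol in electronic energy above the separated molecules at B3LYP-D3(BJ)/def2-TZVP//B3LYP-D3(BJ)/def2-SVP in the gas phase. We keep that basis set and change the functional, which yields a barrier that comes to 15.0 kcal/mol in electronic energy above the separated molecules at PBE0-D3(BJ)/def2-TZVP//B3LYP-D3(BJ)/def2-SVP in the gas phase. A third functional on that basis set gives a barrier that comes to 16.6 kcal/mol in electronic energy above the separated molecules at ωB97M-V/def2-TZVP//B3LYP-D3(BJ)/def2-SVP in the gas phase. One level remains, with another functional and another basis set, and there we find a barrier that comes to 17.2 kcal/mol in electronic energy above the separated molecules at ωB97X-D/6-311+G(d,p)//B3LYP-D3(BJ)/def2-SVP in the gas phase.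

Where does the product lie against the starting molecules? The geometry's own level has a reaction energy of -9.3 kcal/mol in electronic energy between the separate, relaxed molecules of the two sides at B3LYP-D3(BJ)/def2-SVP in the gas phase. With the change of basis set, we write down a reaction energy of -4.3 kcal/mol in electronic energy between the separate, relaxed molecules of the two sides at B3LYP-D3(BJ)/def2-TZVP//B3LYP-D3(BJ)/def2-SVP in the gas phase. The next line on the board holds a reaction energy of -14.2 kcal/mol in electronic energy between the separate, relaxed molecules of the two sides at PBE0-D3(BJ)/def2-TZVP//B3LYP-D3(BJ)/def2-SVP in the gas phase. Beneath it we put a reaction energy of -13.6 kcal/mol in electronic energy between the separate, relaxed molecules of the two sides at ωB97M-V/def2-TZVP//B3LYP-D3(BJ)/def2-SVP in the gas phase. The remaining level gives a reaction energy of -12.0 kcal/mol in electronic energy between the separate, relaxed molecules of the two sides at ωB97X-D/6-311+G(d,p)//B3LYP-D3(BJ)/def2-SVP in the gas phase.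

Now we go back to the barriers and take the shifts, level by level, in the same order. For the change of basis set, with B3LYP-D3(BJ)/def2-SVP as the reference, B3LYP-D3(BJ)/def2-TZVP//B3LYP-D3(BJ)/def2-SVP gives a barrier, counted from the separated molecules, that is 4.3 kcal/mol higher, in electronic energy in the gas phase. Next on the board, with B3LYP-D3(BJ)/def2-SVP as the reference, PBE0-D3(BJ)/def2-TZVP//B3LYP-D3(BJ)/def2-SVP gives a barrier, counted from the separated molecules, that is 2.0 kcal/mol higher, in electronic energy in the gas phase. Then, for the third functional, with B3LYP-D3(BJ)/def2-SVP as the reference, ωB97M-V/def2-TZVP//B3LYP-D3(BJ)/def2-SVP gives a barrier, counted from the separated molecules, that is 3.6 kcal/mol higher, in electronic energy in the gas phase. And for the remaining level, with B3LYP-D3(BJ)/def2-SVP as the reference, ωB97X-D/6-311+G(d,p)//B3LYP-D3(BJ)/def2-SVP gives a barrier, counted from the separated molecules, that is 4.2 kcal/mol higher, in electronic energy in the gas phase.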